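Note to self: one saddle point, several levels, keep them apart. On the left, `O=c1o[cH:4][cH:3][cH:6][cH:2]1` has C2 right next to the ring carbonyl carbon, while C4 carries the ring oxygen; C3 and C6 lie between them in the six-membered ring. The partner is `C[C:7](Br)=[CH2:8]`: C7 carries the bromine and a methyl group, and C8 is a plain methylene end. The right side is `C[C@@:7]1(Br)[C@H:2]2C(=O)O[C@H:4]([CH:3]=[CH:6]2)[CH2:8]1`, where the bromine and the methyl group still stand on C7, now bonded to C2. As drawn, from left to right, this step is a Diels-Alder reaction of a 2-pyrone with an alkene. Two bonds form: C2-C7 forms and C4-C8 forms. As drawn, C7-C8 drops to a single bond, C2-C6 drops to a single bond, C3-C4 drops to a single bond, and C6-C3 rises to a double bond.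

The saddle point and the minima on both sides were optimised at B3LYP-D3(BJ)/def2-SVP. Every other level here is a single point on those geometries. How high is the barrier at each level, and how far does each number stand from the one at the geometry's own level? What does each level give for the reaction energy?

For the numbers, here the level is B3LYP-D3(BJ)/def2-SVP in the gas phase, energies are told in electronic energy and a barrier is measured from the separated molecules, save where something else is named. The starting value for this step is a barrier of 18.4 kcal/mol above the separated molecules, in electronic energy at B3LYP-D3(BJ)/def2-SVP in the gas phase. Between its two ends the calculation has a reaction energy of -25.6 kcal/mol between the separate, relaxed molecules of the two sides, in electronic energy at B3LYP-D3(BJ)/def2-SVP in the gas phase.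

Next up is M06-2X/6-31G(d). Its single point gives a barrier of 19.2 kcal/mol above the separated molecules, in electronic energy at M06-2X/6-31G(d)//B3LYP-D3(BJ)/def2-SVP in the gas phase. For the two ends of the step there is a reaction energy of -32.3 kcal/mol between the separate, relaxed molecules of the two sides, in electronic energy at M06-2X/6-31G(d)//B3LYP-D3(BJ)/def2-SVP in the gas phase. Side by side, from B3LYP-D3(BJ)/def2-SVP to M06-2X/6-31G(d)//B3LYP-D3(BJ)/def2-SVP the barrier, counted from the separated molecules, moves by 0.8 kcal/mol: the two values count as about the same; both barriers are in electronic energy in the gas phase.

Now the basis set changes, with M06-2X/def2-TZVP. On the same structures this single point yields a barrier of 22.6 kcal/mol above the separated molecules, in electronic energy at M06-2X/def2-TZVP//B3LYP-D3(BJ)/def2-SVP in the gas phase. The two ends of the step are separated by a reaction energy of -26.3 kcal/mol between the separate, relaxed molecules of the two sides, in electronic energy at M06-2X/def2-TZVP//B3LYP-D3(BJ)/def2-SVP in the gas phase. Against the starting value, from B3LYP-D3(BJ)/def2-SVP to M06-2X/def2-TZVP//B3LYP-D3(BJ)/def2-SVP the barrier, counted from the separated molecules, rises by 4.2 kcal/mol; both barriers are in electronic energy in the gas phase.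

Then another functional on the basis set of the geometry's own level: PBE0-D3(BJ)/def2-SVP. The saddle point here comes with a barrier of 15.6 kcal/mol above the separated molecules, in electronic energy at PBE0-D3(BJ)/def2-SVP//B3LYP-D3(BJ)/def2-SVP in the gas phase. For the product side, note a reaction energy of -35.3 kcal/mol between the separate, relaxed molecules of the two sides, in electronic energy at PBE0-D3(BJ)/def2-SVP//B3LYP-D3(BJ)/def2-SVP in the gas phase. Written as a shift, from B3LYP-D3(BJ)/def2-SVP to PBE0-D3(BJ)/def2-SVP//B3LYP-D3(BJ)/def2-SVP the barrier, counted from the separated molecules, falls by 2.8 kcal/mol; both barriers are in electronic energy in the gas phase.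

The final functional on that basis set is ωB97X-D/def2-SVP. This single point assigns the step a barrier of 21.8 kcal/mol above the separated molecules, in electronic energy at ωB97X-D/def2-SVP//B3LYP-D3(BJ)/def2-SVP in the gas phase. Its entry for the two ends is a reaction energy of -32.2 kcal/mol between the separate, relaxed molecules of the two sides, in electronic energy at ωB97X-D/def2-SVP//B3LYP-D3(BJ)/def2-SVP in the gas phase. As the last shift to write down, from B3LYP-D3(BJ)/def2-SVP to ωB97X-D/def2-SVP//B3LYP-D3(BJ)/def2-SVP the barrier, counted from the separated molecules, rises by 3.4 kcal/mol; both barriers are in electronic energy in the gas phase.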